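The forecaster could see the structures, the bonds that change and the question asked, and it could see no number of the calculation. The drawn step runs `[CH:9]#[N+:4][S-:5].N#CC[C:2]1=[CH:6]CCCC1>>N#CC[C@:2]12CCCC[C@H:6]1[S:5][N:4]=[CH:9]2`. The step drawn here, read from left to right, is a 1,3-dipolar cycloaddition of a nitrile sulfide to an alkene. Partner A is `[CH:9]#[N+:4][S-:5]`, which bears N4, S5 and C9, and partner B is `N#CC[C:2]1=[CH:6]CCCC1`, which bears C2 and C6.

What do the structures show? Partner A is a chain of three heavy atoms, with N4 between C9 and S5. Partner B is built on a six-membered ring. Its double bond is C2-C6, and C2 carries the cyanomethyl group. The new bonds are C9-C2 and S5-C6, which join the two ends of partner A to the two carbons of that double bond. C2-C6 drops to a single bond, and C9-N4 drops to a double bond. The product carries a five-membered ring fused to the six-membered one.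

How high should the step be? The forecaster pictured the nitrile sulfide as a very reactive high-energy dipole. It expected a small gap between the frontier orbitals of dipole and alkene. It concluded that the barrier should be low.

What should the saddle point look like? The forecaster expected an early transition state with both new bonds still long. The forecaster reasoned that carbon-carbon bonding would give the shorter contact. It pictured the sulfur as large and polarizable, and it expected S5-C6 to be still quite extended at the saddle point.

Now the calculation. The optimised structure has a single imaginary frequency of 369i cm-1, and along the path the bonds change in one stage.

What are the two contacts at that point? The carbon end shows a C9-C2 distance of 2.16 Å at the transition state, and the forecast of 2.25 Å for C9-C2 is 0.09 Å longer than the calculated value and counts as a hit. At the sulfur end the saddle point shows an S5-C6 distance of 2.84 Å. The forecast of 2.70 Å for S5-C6 is 0.14 Å shorter than the calculated value and counts as a hit. The finished ring has a C9-C2 distance of 1.53 Å at the product end of the path and an S5-C6 distance of 1.86 Å.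

How far have the bonds come? By bond order is meant the Wiberg bond order in the IAO basis, by charge the IAO charge, at B3LYP-D3(BJ)/def2-SVP. Among the bonds already present, the structure shows a bond order of 2.21 for C9-N4 at the transition state and a bond order of 1.55 for C2-C6. For the new bonds, C9-C2 stands at 33% of its change in bond order, and S5-C6 stands at 28% of its change in bond order. The same structure has a synchronicity of 0.91 at the transition state. The two forming bonds have made 31% of their change in bond order on average at the transition state; the blind forecast that the transition state would be early holds: the saddle point is early.

Has charge moved between the partners by this point? Partner A has taken up 0.04 e of charge at the transition state, and partner B has given up 0.04 e of charge at the transition state.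

What does reaching this shape cost? For the energies, energies are given in enthalpy at ωB97M-V/def2-TZVP//B3LYP-D3(BJ)/def2-SVP in the gas phase, unless something else is named, and a barrier is counted from the complex of the two partners. The electronic distortion energy of partner B at B3LYP-D3(BJ)/def2-SVP in the gas phase, 9.4 kcal/mol, is smaller than that of partner A, 16.1 kcal/mol. Against that stands an electronic interaction energy of -19.5 kcal/mol between the two distorted partners at the transition state at B3LYP-D3(BJ)/def2-SVP in the gas phase.

What does the step release overall? Its balance is a reaction energy of -40.7 kcal/mol in enthalpy between the minima at the two ends of the path at ωB97M-V/def2-TZVP//B3LYP-D3(BJ)/def2-SVP in the gas phase.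

How high is the climb? A first count gives a barrier of 5.9 kcal/mol in electronic energy above the separated molecules at B3LYP-D3(BJ)/def2-SVP in the gas phase. The calculation then arrives at a barrier of 19.4 kcal/mol in enthalpy above the complex of the two partners at ωB97M-V/def2-TZVP//B3LYP-D3(BJ)/def2-SVP in the gas phase. The blind forecast of 11.0 kcal/mol for the barrier in enthalpy above the complex of the two partners at ωB97M-V/def2-TZVP//B3LYP-D3(BJ)/def2-SVP in the gas phase lies 8.4 kcal/mol under the calculated value.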